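Start with what the drawings show. The diene `[CH2:6]=[CH:2][C:1](=[CH2:4])CC` carries an ethyl group on C1, one of its two inner carbons; C2 next to it bears only hydrogen, and both ends, C4 and C6, are plain methylene groups. The partner `[CH2:8]=[CH:3][N+](=O)[O-]` has a nitro group on C3 and an unsubstituted methylene end at C8. In the product `CC[C:1]1=[CH:2][CH2:6][C@@H:3]([N+](=O)[O-])[CH2:8][CH2:4]1` the nitro-bearing carbon is joined to C6 and the methylene end to C4, so the ethyl group and the nitro group lie across the new six-membered ring from each other.

Reading the bonds off the drawings: C6-C3 forms and C4-C8 forms. C6-C2 drops to a single bond, C1-C4 drops to a single bond, and C3-C8 drops to a single bond. C2-C1 rises to a double bond, which is the alkene left in the product. At the saddle point the reacting atoms form a ring of six, and the arrangement found is the exo one.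

How high is the climb to that saddle point, and how does the number depend on the level named beside it? A word on conventions comes before any energy: what follows is electronic energy at B3LYP-D3(BJ)/def2-SVP in the gas phase wherever nothing else is named, with each barrier counted from the separated molecules. The saddle point and the minima on both sides were optimised at that level, and every other level is a single point on those structures.

For this step the calculation finds a 7.7 kcal/mol barrier in electronic energy above the separated molecules at B3LYP-D3(BJ)/def2-SVP in the gas phase. The product side comes out as a -51.7 kcal/mol reaction energy in electronic energy between the separate, relaxed molecules of the two sides at B3LYP-D3(BJ)/def2-SVP in the gas phase.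

What does each of the other levels say? Taking them one after another, keeping the structures of the saddle point and of the minima on both sides as B3LYP-D3(BJ)/def2-SVP gave them, the barrier in electronic energy above the separated molecules in the gas phase is 7.7 kcal/mol at B3LYP-D3(BJ)/def2-SVP, 11.0 kcal/mol at B3LYP-D3(BJ)/def2-TZVP, 14.0 kcal/mol at M06-2X/def2-TZVP, 8.5 kcal/mol at PBE0-D3(BJ)/def2-TZVP and 15.2 kcal/mol at ωB97M-V/def2-TZVP.

Set against the geometry's own level, going from B3LYP-D3(BJ)/def2-SVP to B3LYP-D3(BJ)/def2-TZVP//B3LYP-D3(BJ)/def2-SVP, in electronic energy in the gas phase, raises the barrier, counted from the separated molecules, by 3.3 kcal/mol. For the next level, going from B3LYP-D3(BJ)/def2-SVP to PBE0-D3(BJ)/def2-TZVP//B3LYP-D3(BJ)/def2-SVP, in electronic energy in the gas phase, moves the barrier, counted from the separated molecules, by 0.8 kcal/mol, which counts as about the same. Then, going from B3LYP-D3(BJ)/def2-SVP to M06-2X/def2-TZVP//B3LYP-D3(BJ)/def2-SVP, in electronic energy in the gas phase, raises the barrier, counted from the separated molecules, by 6.2 kcal/mol. To close the series, going from B3LYP-D3(BJ)/def2-SVP to ωB97M-V/def2-TZVP//B3LYP-D3(BJ)/def2-SVP, in electronic energy in the gas phase, raises the barrier, counted from the separated molecules, by 7.5 kcal/mol.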